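In `[N-:9]=[N+:8]=[O:5].COC(=O)C[C:3](C)=[CH2:7]>>COC(=O)C[C@@:3]1(C)[N:9]=[N:8][O:5][CH2:7]1` two bonds have to be made, and each joins one molecule to the other: O5-C7 forms between the oxygen end of nitrous oxide and the methylene end of the alkene, and N9-C3 forms between the nitrogen end of nitrous oxide and the substituted alkene carbon. Nitrous oxide is a chain of three atoms, drawn with double bonds from the central N8 to both N9 and O5, a formal negative charge on N9 and a formal positive charge on N8. The second molecule is an alkene that carries a methyl ester group. Its C7 is a terminal methylene, and its C3 bears a methyl group and a methylene group, which links C3 to the carbonyl carbon of the ester. In the same step O5-N8 drops to a single bond, C7-C3 drops to a single bond, and the formal charges on N9 and N8 disappear. The new ring in the product has five atoms; in it C3 now bears nitrogen as well as its two carbon substituents, and C7 bears oxygen.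

We have computed 33 reactions of this reaction's class ourselves and counted them into a card (the numbers of one class's reactions, counted together); as drawn, each of them is a 1,3-dipolar cycloaddition of nitrous oxide to an alkene; these reactions all pair nitrous oxide with N-allylmaleimide, or a monosubstituted or 1,1-disubstituted alkene; the card takes, of each reaction, the path that bonds the substituted carbon of the alkene to the nitrogen end of the dipole. Energies are electronic energies at ωB97M-V/def2-TZVP//B3LYP-D3(BJ)/def2-SVP in the gas phase; a barrier counts from the separated molecules. On the card the middle eight tenths of the barriers run from 27.2 kcal/mol to 31.8 kcal/mol, around a median of 28.8 kcal/mol. As an estimate for a member left out, the median of the others has a mean absolute error of 1.6 kcal/mol; for 73% of the members it lies within two kcal/mol. For this reaction, left out of the count, the card says 28.8 kcal/mol. For this reaction the calculation gives a barrier of 29.8 kcal/mol. Of the card's barriers eight in ten fill a range, and this one lies inside it. The estimate is 1.0 kcal/mol too low; this miss is smaller than the card's mean error, 1.6 kcal/mol. At the saddle point, eight of ten of the card's reactions show O5-C7 at 1.97 Å to 2.07 Å; estimate 2.01 Å, calculation 2.06 Å; eight of ten of the card's reactions show N9-C3 at 2.02 Å to 2.07 Å; estimate 2.05 Å, calculation 2.04 Å.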